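`[H]/N=C\[C:4](=[O:7])[CH:5](C)[CH:6]=O`

Let us put the bond changes on the board before anything else. C6-O7 forms. C5-C6 breaks. Those are the two events that move the formyl carbon C6 from carbon to oxygen, and the whole step is `[H]/N=C\[C:4](=[O:7])[CH:5](C)[CH:6]=O>>[H]/N=C\[C:4]([O:7][CH:6]=O)=[CH:5]\C`.

We read the reactant, `[H]/N=C\[C:4](=[O:7])[CH:5](C)[CH:6]=O`, from left to right. An imine carbon is attached to the ketone carbon C4, and C4 carries the oxygen O7. C4 is also joined to C5, which bears a methyl group, a hydrogen and the formyl carbon C6. In the product, `[H]/N=C\[C:4]([O:7][CH:6]=O)=[CH:5]\C`, C6 sits on O7 as a formate ester. The drawing then asks for two adjustments in the backbone. C5-C4 rises to a double bond. C4-O7 drops to a single bond. We count the atoms involved: C4, C5, C6 and O7. At the saddle point the reacting atoms form a ring of four atoms.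

Now the questions we leave open on the board. How high is the climb for a formyl group that has to pass from C5 to O7 through such a ring? What is the energy balance between the two ends of the path? And how does the answer depend on the level that we name beside it?

We need a convention for that: energies are given in electronic energy at B3LYP-D3(BJ)/def2-SVP in the gas phase, unless something else is named, and a barrier is counted from the minimum at the reactant end of the path. All structures, the saddle point and the minima on both sides, were optimised there, and every other level is a single point on them.

For the climb, the geometry's own level gives a barrier of 46.7 kcal/mol in electronic energy above the minimum at the reactant end of the path at B3LYP-D3(BJ)/def2-SVP in the gas phase. Across the step we find a reaction energy of -1.7 kcal/mol in electronic energy between the minima at the two ends of the path at B3LYP-D3(BJ)/def2-SVP in the gas phase.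

Now we move to the second name on our list. There the calculation has a barrier of 46.7 kcal/mol in electronic energy above the minimum at the reactant end of the path at B3LYP/def2-SVP//B3LYP-D3(BJ)/def2-SVP in the gas phase. The balance of the step is then a reaction energy of -2.2 kcal/mol in electronic energy between the minima at the two ends of the path at B3LYP/def2-SVP//B3LYP-D3(BJ)/def2-SVP in the gas phase. We note beside it that at B3LYP-D3(BJ)/def2-SVP, in electronic energy, the D3(BJ) dispersion term moves the barrier, counted from the minimum at the reactant end of the path, by 0.0 kcal/mol, which counts as about the same.

The last name on our list changes both functional and basis set. On the same structures we get a barrier of 49.5 kcal/mol in electronic energy above the minimum at the reactant end of the path at M06-2X/def2-TZVP//B3LYP-D3(BJ)/def2-SVP in the gas phase. The two ends of the path are separated by a reaction energy of -3.2 kcal/mol in electronic energy between the minima at the two ends of the path at M06-2X/def2-TZVP//B3LYP-D3(BJ)/def2-SVP in the gas phase. As for the shift, set against B3LYP-D3(BJ)/def2-SVP, M06-2X/def2-TZVP//B3LYP-D3(BJ)/def2-SVP raises the barrier, counted from the minimum at the reactant end of the path, by 2.8 kcal/mol, both in electronic energy in the gas phase.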